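In `[H]/N=[C:4](\C)[OH:1].C=[C:6]=[CH:2]N>>[H]/N=[C:4](\C)[CH:2](N)[C:6](=C)[OH:1]`, C4-C2 and O1-C6 have to be made and C4-O1 has to be broken: what kind of step is this, and how much does its barrier depend on the way it is calculated?

A class here gathers steps in which the same bonds change; in this step a carbon-carbon bond forms, a carbon-oxygen bond forms, a carbon-oxygen bond breaks and a carbon-carbon double bond becomes a single bond; its fellow members are steps that start from two molecules, from a public data set, recomputed here. Of a structure only the changing bonds, and which of them have an atom in common, decide on membership; 10 non-hydrogen atoms is the largest member's size.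

Start with the two molecules. In `[H]/N=[C:4](\C)[OH:1]`, C4 carries a methyl group, an imine nitrogen with its hydrogen, and the hydroxyl group on O1. The other molecule, `C=[C:6]=[CH:2]N`, is an allene: C2 carries the amino group and a hydrogen and is double-bonded to the central C6, whose other double bond runs to a methylene end. C2 is the carbon that joins C4, and there the new bond C4-C2 forms. O1 changes its carbon: C4-O1 breaks and the new bond O1-C6 forms, with the hydrogen of O1 staying on it. C2-C6 drops to a single bond. At the saddle point the reacting atoms C4, C2, C6 and O1 form a ring of four atoms. What is new in the product is a carbon chain through C2, which now bears C4, C6, the amino group and a hydrogen, and a hydroxyl group on C6, beside the double bond to the methylene end.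

Barriers from the separated molecules, in electronic energy, in the gas phase, on geometries optimised at B3LYP-D3(BJ)/def2-SVP. Between M06-2X/def2-TZVP and ωB97M-V/def2-TZVP this step's barrier moves by -0.8 kcal/mol: from 71.9 kcal/mol to 71.1 kcal/mol. Among the 179 steps of its class computed alike the median move is -2.8 kcal/mol; between -4.1 kcal/mol and -1.7 kcal/mol lie eight of ten: this step lies over the upper end of that span. In eight of ten or more of these steps the class's median, added to the barrier at M06-2X/def2-TZVP, gave the barrier at ωB97M-V/def2-TZVP to within 1.3 kcal/mol: on a next step of the class computed alike allow for that much. Left as it stands, this step's 71.9 kcal/mol at M06-2X/def2-TZVP lies 0.8 kcal/mol from its barrier at ωB97M-V/def2-TZVP; once the median is added the distance is 2.0 kcal/mol (the sum: 69.1 kcal/mol): outside the allowance; on this step the median added makes the miss larger, not smaller. This step is one of the 179 steps counted.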